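In `C[C:9]#[N+:5][S-:2].CN(c1ccccc1)[C:8]#[N:4]>>CN(c1ccccc1)[c:8]1[s:2][n:5][c:9](C)[n:4]1`, the bonds that have to be made are C9-N4 and S2-C8, and the drawing marks no bond as broken outright. As drawn, from left to right, this step is a 1,3-dipolar cycloaddition of a nitrile sulfide to a nitrile.

Take the nitrile sulfide `C[C:9]#[N+:5][S-:2]` on its own. It is a short open chain. A methyl group stands on C9, C9 is joined to N5 by a triple bond, and S2 is joined to N5 at the far end of the chain. N5 carries a formal plus charge and S2 a formal minus charge. C9 carries no formal charge, and its only neighbours are the methyl carbon and N5. S2 has N5 as its only neighbour.

The partner `CN([C:8]#[N:4])c1ccccc1` is a neutral molecule with a cyano group, in which C8 is joined to N4 by a triple bond. C8 is attached to an amine nitrogen, and that nitrogen also bears a methyl group and a phenyl ring. N4 is the open end of the cyano group and bears nothing else.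

The drawing pairs the ends of the two molecules crosswise: C9, the carbon end of the chain, bonds to N4, the nitrogen end of the cyano group, and S2, the sulfur end, bonds to C8, the carbon of the cyano group. C9-N5 and N4-C8, both drawn triple on the left, are ring bonds on the right.

The product `C[c:9]1[n:5][s:2][c:8](N(C)c2ccccc2)[n:4]1` has a new five-membered ring of S2, N5, C9, N4 and C8, with C9 bearing the methyl group and C8 bearing the amine nitrogen, and it is drawn with no formal charges.

Counted from the separated molecules; in this class two molecules meet at the saddle point; all at B3LYP-D3(BJ)/def2-SVP, geometries and harmonic frequencies too, as ideal gases at 298.15 K and 1 atm each. A Gibbs free energy of activation adds to the electronic barrier the changes in zero-point energy, thermal enthalpy and, times minus the temperature, entropy. The barrier goes from 2.5 kcal/mol in electronic energy to 15.0 kcal/mol in free energy: by +12.5 kcal/mol. The entropy term alone comes to +11.9 kcal/mol: at the saddle point two molecules move as one unit, and free motion has turned into vibration. 30 reactions of the class are counted: their median correction is +12.6 kcal/mol, and four of five run from +11.7 kcal/mol to +13.9 kcal/mol; here it lies inside that range. Among these reactions a correction of +12.6 kcal/mol brought the electronic barrier to the one in free energy, within a margin of 1.3 kcal/mol, in at least four cases in five. This reaction's own sum, 15.1 kcal/mol, misses the computed 15.0 kcal/mol by 0.1 kcal/mol: inside the margin.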